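`C[C@H:3]1[C:7](F)=[CH:5][CH2:1][S:6]1(=O)=O`

A methyl group and a hydrogen sit on C3, a fluorine on C7, a hydrogen on C5, two hydrogens on C1 and two oxo oxygens on S6, in the reaction as drawn: `C[C@H:3]1[C:7](F)=[CH:5][CH2:1][S:6]1(=O)=O>>C/[CH:3]=[C:7](/F)[CH:5]=[CH2:1].O=[S:6]=O`. The step drawn here, read from left to right, is a cheletropic loss of sulfur dioxide from a 3-sulfolene to a diene.

What is the reactant? It is a five-membered ring of four carbons and one sulfur. Around that ring, S6 is bonded to C3 and to C1, C3 to C7, C7 to C5 through the one carbon-carbon double bond, and C5 to C1. C3 is the one stereocentre as drawn. The fluorine stands on a carbon of the double bond, directly next to C3, while the methyl group stands on the ring carbon between S6 and C7. C1, on the other side of S6, carries hydrogens alone.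

Which bonds to sulfur are lost? Both of them: C3-S6 breaks and C1-S6 breaks. S6 departs with its two oxygens as `O=S=O`, and neither sulfur-oxygen bond changes in the drawing.

What becomes of the four ring carbons? C3-C7 rises to a double bond, C5-C1 rises to a double bond, and C7-C5 drops to a single bond.

What is new in the organic product? In `C/[CH:3]=[C:7](/F)[CH:5]=[CH2:1]` the ring is gone and two double bonds are joined through C7-C5. C3 now bears the methyl group and one hydrogen, C7 the fluorine, C5 one hydrogen, and C1 is a methylene end. As drawn, the methyl group and the fluorine stand trans across C3-C7, and C3 has ceased to be a stereocentre.

Both barriers count from the reactant at its lowest located minimum, at B3LYP-D3(BJ)/def2-SVP, with geometries and harmonic frequencies of that level, as an ideal gas at 298.15 K and 1 atm; in this class one molecule passes through the saddle point. Added here are the changes in zero-point energy and thermal enthalpy and the entropy term, which is minus the temperature times the change in entropy. 22.4 kcal/mol in electronic energy, 19.8 kcal/mol in free energy: a correction of -2.6 kcal/mol. By itself the entropy term is -0.8 kcal/mol: on one molecule's way to the saddle point, translation and nearly all rotation stay as they were. 488 reactions counted for the class: a median correction of -2.6 kcal/mol, four in five between -3.3 kcal/mol and -1.8 kcal/mol; here it lies inside that range. Among these reactions a correction of -2.6 kcal/mol brought the electronic barrier to the one in free energy, within a margin of 0.8 kcal/mol, in at least four cases in five. Here: 22.4 kcal/mol less 2.6 kcal/mol leaves 19.8 kcal/mol, against 19.8 kcal/mol computed: 0.0 kcal/mol apart, inside the margin. With the geometries unchanged, a better level, ωB97M-V/def2-TZVP, gives this step an electronic barrier of 37.0 kcal/mol.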